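Groups on the reacting atoms, straight from the drawing: `COC(=O)[C:4](=[CH2:6])/[CH:8]=[CH:3]/COC/[CH:2]=[CH:9]/F>>COC(=O)[C:4]1=[CH:8][C@@H:3]2COC[C@@H:2]2[C@@H:9](F)[CH2:6]1`. C4 carries the methyl ester, C9 carries fluorine, and C3 and C2 are joined through a link of methylene, oxygen and methylene.

The step drawn here, read from left to right, is an intramolecular Diels-Alder reaction.

The reactant is one open chain. C6 is a methylene end, double-bonded to C4; C4 is singly bonded to C8, and C8 is double-bonded to C3, which makes C6, C4, C8 and C3 the diene. The other double bond lies between C9 and C2. Both internal double bonds are drawn trans: C4 and the link lie on opposite sides of C8-C3, and fluorine and the link on opposite sides of C9-C2.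

The product is bicyclic. C6-C9 and C3-C2 are the new bonds. C6-C4, C8-C3 and C9-C2 each drop to a single bond, and C4-C8 rises to a double bond. The six-membered carbon ring runs C4, C8, C3, C2, C9, C6. The link and C3-C2 close a five-membered ring that holds the oxygen and shares C3-C2 with the carbon ring. C3, C2 and C9 are drawn as stereocentres, each with one hydrogen.

The energies are electronic, in the gas phase; only the level of the energy changes: the geometries are those of B3LYP-D3(BJ)/def2-SVP; a reaction energy is the difference between the reactant and the product, each at its lowest located minimum. For this step the calculation gives a reaction energy of -42.1 kcal/mol at B3LYP/def2-SVP and of -44.3 kcal/mol at B3LYP-D3(BJ)/def2-SVP; the shift is -2.2 kcal/mol. Over 360 counted steps of this class, the shift has its median at -5.7 kcal/mol; -7.7 kcal/mol to -2.5 kcal/mol holds eight of ten; this step, one of those counted, lies over that span. For a further step in this class, the reaction energy at B3LYP-D3(BJ)/def2-SVP is estimated as the one at B3LYP/def2-SVP less 5.7 kcal/mol, allowing 3.2 kcal/mol (how far the span above reaches from its median); such a margin covers the move from one level to the other and says nothing of the error left at the second. On this step: -42.1 kcal/mol less 5.7 kcal/mol gives -47.8 kcal/mol; the calculation at B3LYP-D3(BJ)/def2-SVP has -44.3 kcal/mol, 3.5 kcal/mol away, outside the margin.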